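What happens to the bonds in `N/[C:5]([O:2][CH:3]=O)=[CH:8]\O>>N[C:5](=[O:2])[C@H:8](O)[CH:3]=O`?

Begin with the ring of atoms in which the bonds change: at the saddle point, C3, O2, C5 and C8 form a ring of four atoms. Sorted by what happens to the bonds, this step stands with steps that start from one molecule, from a public data set, recomputed at one level, in which likewise a carbon-carbon bond forms, a carbon-oxygen bond breaks, a carbon-oxygen single bond becomes a double bond and a carbon-carbon double bond becomes a single bond. The class takes in which changing bonds share an atom and leaves out all else in a structure; in size the members go up to 10 non-hydrogen atoms.

Now take the reactant atom by atom. It is a single open-chain molecule, a formate ester of an enol, and its carbon-carbon double bond joins C5 and C8. C5 bears an amino group and O2. C8 bears a hydroxyl group and one hydrogen. O2 links C5 to C3, and C3 is a formyl carbon, with one hydrogen and a doubly bonded oxygen of its own.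

Four bonds change in this step. C3-C8 forms, joining the formyl carbon to C8. C3-O2 breaks, which parts the formyl carbon from O2. C5-O2 rises to a double bond, and C5-C8 drops to a single bond.

The product is an amide at C5, which now bears the amino group and the doubly bonded O2. C8 is now a stereocentre, and it bears the formyl group through the new bond to C3.

In this class one molecule passes through the saddle point; level, geometries and harmonic frequencies: B3LYP-D3(BJ)/def2-SVP, gas phase; both barriers count from the minimum at the reactant end of the path. Zero-point energy is what a molecule's vibrations keep at absolute zero; a barrier takes in its change from starting point to saddle point. With zero-point energy the barrier of this step reads 33.4 kcal/mol, in electronic energy 35.1 kcal/mol: they differ by the correction, -1.7 kcal/mol. Over 79 counted steps of the class: a median correction of -2.3 kcal/mol, -3.1 kcal/mol to -1.4 kcal/mol for four in five; this step's correction lies inside that range. A margin of 0.9 kcal/mol around the electronic barrier less 2.3 kcal/mol took in at least four in five of these steps: keep it for a further step. For this step the median correction gives 32.8 kcal/mol, the computed barrier 33.4 kcal/mol: a gap of 0.6 kcal/mol, inside the margin.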